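`O=c1o[cH:2][cH:4][cH:8][cH:1]1.N#Cc1ccc([CH:9]=[CH2:3])cc1`

In `O=c1o[cH:2][cH:4][cH:8][cH:1]1`, C2 is bonded to the ring oxygen and C1 to the carbonyl carbon, with C4 and C8 between them. The alkene partner has a methylene end, C3, and a carbon, C9, that bears the varied group: 4-cyanophenyl in `N#Cc1ccc([CH:9]=[CH2:3])cc1` and trimethylsiloxy in `C[Si](C)(C)O[CH:9]=[CH2:3]`. C9 is bonded to an oxygen atom in one member and to an aryl ring carbon in the other. The drawn change for the 4-cyanophenyl member is `O=c1o[cH:2][cH:4][cH:8][cH:1]1.N#Cc1ccc([CH:9]=[CH2:3])cc1>>N#Cc1ccc([C@@H:9]2[C@@H:2]3OC(=O)[C@@H:1]([CH:8]=[CH:4]3)[CH2:3]2)cc1`. Two bonds form, C1-C3 and C2-C9, and the drawn product holds a double bond between C8 and C4, while C3-C9, C1-C8 and C2-C4 become single bonds. The varied group stands directly on a reacting atom, at one end of the new bond C2-C9.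

The forecaster reasoned that the lactone group would pull electron density out of the pyrone ring. The trimethylsiloxy group was thought to be a strong donor through its oxygen lone pair, and that donor-acceptor match should lower the barrier. The 4-cyanophenyl group was thought to be an acceptor, and the forecaster argued that it would leave both partners electron-poor with little charge-transfer stabilization between them. Aryl conjugation should still keep the difference between the members moderate. The forecaster concluded that the trimethylsiloxy member would have the lower barrier.

The level is ωB97M-V/def2-TZVP//B3LYP-D3(BJ)/def2-SVP in the gas phase and the energies are given in electronic energy, unless something else is named; a barrier is counted from the separated molecules. On the direction of the effect, the blind forecast that the trimethylsiloxy member would have the lower barrier does not hold: the barrier in electronic energy above the separated molecules at ωB97M-V/def2-TZVP//B3LYP-D3(BJ)/def2-SVP in the gas phase for the trimethylsiloxy member, 23.8 kcal/mol, is higher than that for the 4-cyanophenyl member, 19.2 kcal/mol. The blind forecast of 3.0 kcal/mol for the gap by which the trimethylsiloxy member would lie below the other, both barriers taken in electronic energy above the separated molecules at ωB97M-V/def2-TZVP//B3LYP-D3(BJ)/def2-SVP in the gas phase, came out 7.6 kcal/mol too large. With the group on C9 exchanged, the barrier in electronic energy above the separated molecules at ωB97M-V/def2-TZVP//B3LYP-D3(BJ)/def2-SVP in the gas phase of the trimethylsiloxy member lies 4.6 kcal/mol above that of the 4-cyanophenyl member.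

The bond to ask about at the transition state is the one on the changed carbon: C2-C9 at the transition state of the 4-cyanophenyl member, 2.26 Å, is longer than that bond at the transition state of the trimethylsiloxy member, 2.21 Å. Turning to C1-C3 within each member, C2-C9 at the transition state of the 4-cyanophenyl member, 2.26 Å, is longer than C1-C3, 2.12 Å, while C1-C3 at the transition state of the trimethylsiloxy member, 2.14 Å, is shorter than C2-C9, 2.21 Å. By bond order is meant the Wiberg bond order in the IAO basis, at B3LYP-D3(BJ)/def2-SVP. For the progress of the bonds, the two members are about the same in the C1-C3 distance, the share of its change in bond order that C1-C3 has made and the share of its change in bond order that C2-C9 has made, all at the transition state. As for the place of the saddle point on the path, the transition state is central in both members. At the end of the step, the reaction energy in electronic energy between the separate, relaxed molecules of the two sides at ωB97M-V/def2-TZVP//B3LYP-D3(BJ)/def2-SVP in the gas phase for the 4-cyanophenyl member, -28.7 kcal/mol, and that for the trimethylsiloxy member, -28.8 kcal/mol, are about the same. Lastly, the barrier in electronic energy above the separated molecules at B3LYP-D3(BJ)/def2-SVP in the gas phase for the 4-cyanophenyl member, 14.8 kcal/mol, is lower than that for the trimethylsiloxy member, 17.1 kcal/mol.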